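`Cl[C:2]#[N+:5][O-:7].C[C:4](C)=[S:6]>>C[C:4]1(C)[O:7][N:5]=[C:2](Cl)[S:6]1`

`Cl[C:2]#[N+:5][O-:7].CC[C:4](C)=[S:6]>>CC[C@@:4]1(C)[O:7][N:5]=[C:2](Cl)[S:6]1`

The two reactions shown share their class: either one, taken from left to right as drawn, is a 1,3-dipolar cycloaddition of a nitrile oxide to a thiocarbonyl group.

One group separates these two drawings: one of the two methyl groups on C4 in the methyl member is an ethyl group in the ethyl member. On the left-hand side of each reaction stand two molecules. One is the nitrile oxide, with chlorine on C2, a C2-N5 triple bond, a positive charge on N5 and a negative charge on O7. The other is the thiocarbonyl compound, with a double bond between C4 and S6. On the right-hand side stands one neutral molecule with a ring of five atoms: C4, O7, N5, C2 and S6. Two bonds are new there, C2-S6 and O7-C4. C2-N5 drops to a double bond, S6-C4 drops to a single bond, and the two charges are gone. The changed group sits directly on C4, an atom whose bonds change, on both sides of the reaction.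

Two reaction energies within 1.0 kcal/mol of each other are too close to call; otherwise the more negative one is named as the lower; the four numbers rest on the structures optimised in the gas phase; neither the kind of energy nor the level changes: each number is an electronic reaction energy at B3LYP-D3(BJ)/def2-SVP; right-hand side less left-hand side, taken between the separate, relaxed molecules of the two sides: that is either member's reaction energy.

In the gas phase, -49.1 kcal/mol is computed as the reaction energy of the methyl member, -50.5 kcal/mol as that of the ethyl member, so that the ethyl member lies 1.4 kcal/mol lower.

Taken in a conductor-like polarizable continuum model of acetonitrile, the reaction energy is -47.0 kcal/mol in the methyl member's case and -48.3 kcal/mol in the ethyl member's: the ethyl member is lower in reaction energy by 1.3 kcal/mol.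

Run the ethyl member's reaction forwards and the methyl member's backwards, on paper: the energy of that exchange is the ethyl member's reaction energy less the methyl member's.

The step from the gas phase to the conductor-like model of acetonitrile changes the reaction energy of the methyl member by +2.1 kcal/mol and that of the ethyl member by +2.2 kcal/mol; the difference between the two changes by 0.1 kcal/mol, from -1.4 kcal/mol to -1.3 kcal/mol.

For this class the count runs over 83 pairs, which draw on 59 reactions: a reaction energy shifts by 2.1 kcal/mol in the median, a difference by 0.2 kcal/mol (sizes only); eight in ten differences change by 0.9 kcal/mol at most; ranking is possible in the gas phase for 55 pairs: in the conductor-like model of acetonitrile the ranking comes out the same in 53, opposite in none, too close to call in 2; this pair was itself counted.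

Given a further pair from this class, no correction is applied: the difference in the gas phase is taken over in the conductor-like model of acetonitrile, and eight times out of ten that misses by 0.9 kcal/mol or less; in 53 of the 55 ranked pairs the lower member stays the same; for a single reaction energy the median shift is 2.1 kcal/mol, two times the difference's 0.2 kcal/mol or more; the accuracy of the continuum model is not what these counts test.

Carried over unchanged, this pair's difference would be off by 0.1 kcal/mol, within the 0.9 kcal/mol allowed; and the ethyl member keeps the lower reaction energy from the gas phase to the conductor-like model of acetonitrile.

How often such an estimate holds was counted on some computed cases of the class; for further cases it may hold less often.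

B3LYP-D3(BJ)/def2-SVP puts the gas-phase reaction energies too high: on the same geometries ωB97M-V/def2-TZVP gives -57.1 kcal/mol for the methyl member and -58.0 kcal/mol for the ethyl member.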